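How does the allyl group get from boron to the imine carbon in this adduct?

Good question, so let us take it slowly. Start at the reactant end of the path, where every bond stands as drawn on the left of this reaction: `C[N+:5]([B-:9](F)(F)[CH2:7][C:4](C1CC1)=[CH2:8])=[CH2:2]>>C[N:5]([B:9](F)F)[CH2:2][CH2:8][C:4](C1CC1)=[CH2:7]`.

Read the left side atom by atom. B9 carries two fluorines and is bonded to N5, with a formal minus charge on B9 and a formal plus charge on N5. N5 also carries a methyl group and is double-bonded to C2, a methylene end. The remaining bond of B9 goes to C7, a methylene carbon joined to C4. C4 bears a cyclopropyl ring and is double-bonded to C8, another methylene end.

As drawn, from left to right, this step is a transfer of the allyl group from boron to the imine carbon within the adduct of an allylborane with an imine, over a ring of six, giving an aminoborane.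

Now compare the right side. C8-C2 forms and C7-B9 breaks. In the same step C4-C7 rises to a double bond. C8-C4 drops to a single bond, and so does N5-C2. Both formal charges are gone on the right. Walk round the atoms C2, N5, B9, C7, C4 and C8, and the new bond from C8 to C2 closes a ring of six. In the calculation, these atoms lie at the saddle point roughly as in the chair form of cyclohexane.

Now we bring in numbers, with two conventions. Unless something else is named, an energy here is an electronic energy at B3LYP-D3(BJ)/def2-SVP in the gas phase and a barrier is counted from the minimum at the reactant end of the path. The charges are IAO charges and the bond orders are of Wiberg's kind, in the IAO basis.

Begin the walk along the path with the atoms C8 and C2, and with C7 and B9. The point at 25% of the stretch of the path in which the bonds change has an electronic energy at B3LYP-D3(BJ)/def2-SVP in the gas phase of 2.5 kcal/mol above the minimum at the reactant end of the path, with 2.33 Å for C8-C2 (bond order 0.26), 1.71 Å for C7-B9 (0.73).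

Where does the transition state lie? The transition state comes at 35% of the stretch of the path in which the bonds change. For the climb to this saddle point, the calculation gives a barrier of 2.9 kcal/mol at B3LYP-D3(BJ)/def2-SVP in the gas phase, in electronic energy, above the minimum at the reactant end of the path. A second calculation gives a barrier of 5.8 kcal/mol at ωB97M-V/def2-TZVP//B3LYP-D3(BJ)/def2-SVP in the gas phase, in electronic energy, above the minimum at the reactant end of the path.

How far have C8-C2 and C7-B9 moved there, on the measure of bond order? The two forming and breaking bonds have made 29% of their change in bond order at the transition state, on average: by that measure (under 40% early, over 60% late) it is early; where it lies on the way, in per cent of the stretch, is another measure.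

And do C8-C2 and C7-B9 change together or one after the other? Along the path C7-B9 lags behind C8-C2. In terms of the stretch, C8-C2 reaches half of its change at 43% of the stretch of the path in which the bonds change, and C7-B9 reaches half of its change at 60% of that stretch. The path has a single stage.

Now look once again at the atoms C8, C2, C7 and B9. The point at 96% of the stretch of the path in which the bonds change has an electronic energy at B3LYP-D3(BJ)/def2-SVP in the gas phase of 17.9 kcal/mol below the minimum at the reactant end of the path, with 1.56 Å for C8-C2 (bond order 0.96), 2.46 Å for C7-B9 (0.10). The point at 96% of that stretch is not the path's end: its energy stands 5.1 kcal/mol above the minimum at the product end of the path. In the calculation the step has a -23.0 kcal/mol reaction energy at B3LYP-D3(BJ)/def2-SVP in the gas phase, in electronic energy, between the minima at the two ends of the path.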